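`C[Si](C)(C)O[C:8]1=[CH:2][S:3][C@H:5]1C>>C[Si](C)(C)O/[C:8](=[CH:5]\C)[CH:2]=[S:3]`

`COc1ccc([C:8]2=[CH:2][S:3][C@@H:5]2C)cc1>>COc1ccc(/[C:8]([CH:2]=[S:3])=[CH:5]\C)cc1`

The pair shown is made of two reactions of a single class: each time, from left to right as drawn, a four-electron ring opening of a 2H-thiete.

Both left-hand sides carry the same core: a four-membered ring of one sulfur and three carbons, with a methyl group on the saturated ring carbon. Going round the ring, the atoms are C8, C2, S3 and C5, so the methyl-bearing carbon is C5, and the ring double bond joins C8 and C2. On each right-hand side the ring is gone and an open chain stands in its place: S3 at the end, double-bonded to C2, then C8, then C5, with C5 double-bonded to C8. In both reactions S3-C5 breaks, S3-C2 rises to a double bond, C8-C5 rises to a double bond, and C2-C8 drops to a single bond.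

The one group that is changed stands on C8. In the trimethylsiloxy member, C8 bears the trimethylsiloxy group, attached through its oxygen. In the 4-methoxyphenyl member, C8 bears the 4-methoxyphenyl group, attached through a benzene ring carbon, with the methoxy group para to that carbon. The group is on C8 on the left-hand side and on the right-hand side, so on each side it stands directly on an atom whose bonds change.

A reaction energy is, for both members, the difference between the reactant and the product, each at its lowest located minimum, left-hand side subtracted from right-hand side; what is compared throughout is the reaction energy at B3LYP-D3(BJ)/def2-SVP in the gas phase; the structures of reactants and products were optimised once, at B3LYP-D3(BJ)/def2-SVP, and their harmonic frequencies come from that level too; two reaction energies within 1.0 kcal/mol of each other are too close to call; otherwise the more negative one is named as the lower; free energy is meant at 298.15 K, with each molecule as an ideal gas at 1 atm.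

The reaction energies in electronic energy are -7.4 kcal/mol (the trimethylsiloxy member) and -4.3 kcal/mol (the 4-methoxyphenyl member); the trimethylsiloxy member's reaction energy is the lower of the two, by 3.1 kcal/mol.

In free energy the reaction energy of the trimethylsiloxy member is -8.1 kcal/mol and that of the 4-methoxyphenyl member -5.4 kcal/mol: a difference of 2.7 kcal/mol, and the trimethylsiloxy member lies lower.

Subtracting the trimethylsiloxy member's reaction energy from the 4-methoxyphenyl member's gives the energy of a formal exchange: the 4-methoxyphenyl member's reaction forwards, the trimethylsiloxy member's backwards.

On going from electronic energy to free energy the reaction energy of the trimethylsiloxy member shifts by -0.7 kcal/mol, the one of the 4-methoxyphenyl member by -1.1 kcal/mol; the difference reads +3.1 kcal/mol in electronic energy and +2.7 kcal/mol in free energy and so changes by 0.4 kcal/mol.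

Within the class (87 counted pairs from 82 reactions), the median shift of a reaction energy is 0.7 kcal/mol in size, the median change of a difference 0.3 kcal/mol; eight in ten differences change by 0.7 kcal/mol or less; 64 pairs can be ranked in electronic energy, and in free energy the ranking is unchanged in 63, reversed in none and lost, as too close, in 1; this pair was itself counted for the class.

In the case of one more pair from this class, no correction is applied: the difference in electronic energy is taken over in free energy, and eight times out of ten that misses by 0.7 kcal/mol or less; in 63 of the 64 ranked pairs the lower member stays the same; for a single reaction energy the median shift is 0.7 kcal/mol: at least twice a difference's 0.3 kcal/mol; whether the harmonic treatment is right in itself, these counts do not say.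

Carried over unchanged, this pair's difference would be off by 0.4 kcal/mol, within the 0.7 kcal/mol allowed; the trimethylsiloxy member stays the lower member, in electronic energy and in free energy.

How often such an estimate holds was counted on some computed cases of the class; for further cases it may hold less often.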